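`[H]/[N:8]=[CH:5]/[N:3]=[C:2](N)N`

Let us start with the ring of four atoms in which the bonds change at the saddle point: C2, N3, C5 and N8. We draw the reactant `[H]/[N:8]=[CH:5]/[N:3]=[C:2](N)N` on the left of the board. It is an open chain. N8 carries a hydrogen and is doubly bonded to C5, C5 is singly bonded to N3, and N3 is doubly bonded to C2, which holds two amino groups. On the right we draw the product `N[C:2]1(N)[N:3]=[CH:5][NH:8]1`.

Now we read the changes off the two drawings. C2-N8 forms, and that closes the chain. C2-N3 drops to a single bond. C5-N3 rises to a double bond. C5-N8 drops to a single bond. N8 keeps its hydrogen throughout, and the two amino groups stay on C2, which ends with four nitrogen neighbours.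

The saddle point and the minima on either side of it were optimised at B3LYP-D3(BJ)/def2-SVP, and every other level is a single point on those geometries. What do we want to know? How high is the barrier for this ring closure at the geometry's own level? What do the other two levels give for it? And how do the two ends of the path compare in energy?

A word on bookkeeping before any value goes on the board: energies are given in electronic energy at B3LYP-D3(BJ)/def2-SVP in the gas phase, unless something else is named, and a barrier is counted from the minimum at the reactant end of the path.

For the climb to the saddle point, the barrier in electronic energy above the minimum at the reactant end of the path in the gas phase, always with the saddle point and the minima on both sides as optimised at B3LYP-D3(BJ)/def2-SVP, comes to 45.4 kcal/mol at B3LYP-D3(BJ)/def2-SVP, 45.4 kcal/mol at B3LYP/def2-SVP and 42.2 kcal/mol at M06-2X/def2-TZVP.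

Next we write the reaction energies in a column of their own. At the geometry's own level the calculation finds a reaction energy of 43.7 kcal/mol in electronic energy between the minima at the two ends of the path at B3LYP-D3(BJ)/def2-SVP in the gas phase. The second entry is a reaction energy of 43.8 kcal/mol in electronic energy between the minima at the two ends of the path at B3LYP/def2-SVP//B3LYP-D3(BJ)/def2-SVP in the gas phase. The third entry is a reaction energy of 37.8 kcal/mol in electronic energy between the minima at the two ends of the path at M06-2X/def2-TZVP//B3LYP-D3(BJ)/def2-SVP in the gas phase.

Now the shifts of the barrier against the geometry's own level, in the same order of levels. For the first of them, going from B3LYP-D3(BJ)/def2-SVP to B3LYP/def2-SVP//B3LYP-D3(BJ)/def2-SVP, in electronic energy in the gas phase, moves the barrier, counted from the minimum at the reactant end of the path, by 0.0 kcal/mol, which counts as about the same. For the other, going from B3LYP-D3(BJ)/def2-SVP to M06-2X/def2-TZVP//B3LYP-D3(BJ)/def2-SVP, in electronic energy in the gas phase, lowers the barrier, counted from the minimum at the reactant end of the path, by 3.2 kcal/mol.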